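`C[N:4](C)[CH2:7]C#N`

Bonds to account for: N4-H7 has to be made and C7-H7 has to be broken, in `C[N:4](C)[CH2:7]C#N>>C[NH+:4](C)[CH-:7]C#N`. The bonds that change in this step: a hydrogen-nitrogen bond forms and a carbon-hydrogen bond breaks; the members of its class, steps that start from one molecule, drawn from two public data sets and recomputed here, share this pattern. The sorting looks at the changing bonds and at which of them share an atom, at nothing beyond in the molecule; the members hold up to 9 non-hydrogen atoms.

The reactant is dimethylaminoacetonitrile, an open chain of six non-hydrogen atoms with no formal charge on any of them. N4 is a tertiary amine nitrogen: its three bonds go to two methyl groups and to C7, and it carries no hydrogen. C7 is a methylene carbon between N4 and the cyano group, and its two hydrogens are H7 and one unnamed hydrogen. Worth keeping in mind: the two atoms that exchange H7 are bonded directly to each other, and the step starts from this one molecule with no second partner. H7 is the one atom that changes its partner, from C7 to N4. The new bond in the product is N4-H7. N4 now bears two methyl groups, C7 and the former H7, four bonds in all, with a formal positive charge. C7 now bears one hydrogen, N4 and the cyano group, with a formal negative charge. The product is drawn with these two opposite formal charges on adjacent atoms.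

On geometries from B3LYP-D3(BJ)/def2-SVP throughout: electronic energies in the gas phase, with barriers from the minimum at the reactant end of the path. +0.4 kcal/mol: by so much this step's barrier moves from M06-2X/def2-TZVP, 66.4 kcal/mol, to ωB97M-V/def2-TZVP, 66.8 kcal/mol. The 223 steps of its class computed alike show -1.2 kcal/mol in the median for that change, eight of ten between -2.5 kcal/mol and 0.0 kcal/mol: this step lies over the upper end of that span. Here the allowance outweighs the class's median move, -1.2 kcal/mol; for a next step of this class computed alike, add the class's median to its barrier at M06-2X/def2-TZVP and allow 1.3 kcal/mol either way for the barrier at ωB97M-V/def2-TZVP: in the class itself that held for eight of ten or more of the steps. Taken as it is, this step's barrier at M06-2X/def2-TZVP misses the one at ωB97M-V/def2-TZVP by 0.4 kcal/mol; with the median added it reads 65.2 kcal/mol and misses by 1.6 kcal/mol: outside the allowance; for this one step adding the median widens the miss. This step is itself among the 223 steps counted.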